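`[Pd:1]([CH2:3][CH2:6]c1ncc(-c2c(cccc2F)F)n1-c1ccccc1Cl)(<-[C:5]1N(c2c(C(C)C)cccc2C(C)C)C=CN1c1c(C(C)C)cccc1C(C)C)[Br:4]`

The imidazole ring on C6, with its chlorophenyl group on a ring nitrogen and its difluorophenyl group on the neighbouring ring carbon, is the same on both sides of the step, and that already trims your question of what moves here. Look at the step itself: `[Pd:1]([CH2:3][CH2:6]c1ncc(-c2c(cccc2F)F)n1-c1ccccc1Cl)(<-[C:5]1N(c2c(C(C)C)cccc2C(C)C)C=CN1c1c(C(C)C)cccc1C(C)C)[Br:4]>>[PdH:1]<-1(<-[CH2:3]=[CH:6]1c1n(-c2ccccc2Cl)c(cn1)-c1c(F)cccc1F)(<-[C:5]1N(c2c(cccc2C(C)C)C(C)C)C=CN1c1c(C(C)C)cccc1C(C)C)[Br:4]`

The change drawn is a beta-hydride elimination at palladium. Read the metal first: at the start Pd1 bears a bis(diisopropylphenyl) imidazolylidene carbene and bromide. Coordinates and energies are those of OrbMol v2, a neural network potential. Now take the chain. C3 carries two hydrogens and sits on Pd1, and C6 is the next carbon out, holding H6, another hydrogen and the imidazole ring at the carbon between the two ring nitrogens. By the drawing, Pd1-H6 forms, and C6-H6 breaks; C6 joins Pd1 as part of the bound alkene. The drawing gives C3-C6 as a single bond at the start and as a double bond at the end, and the hydrogens on C3 stay where they are. Pd1 begins with C5, Br4 and C3 and ends with C5, Br4, H6 and the alkene.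

Two questions stay open on the page. Does the metal already hold H6 at the start? Though it is not drawn, at the start H6 and C6 are already held by Pd1, an agostic contact. Which ligand stands opposite which? At the start C3 stands across Pd1 from C5, at the end the former H6 from Br4; forms with the ligands rearranged were left out.

Now follow the shape through the three points, beginning with the hydrogen in transit. C6-H6 is 1.22 Å before the step and 1.62 Å in the transition structure, and Pd1-H6 is 1.56 Å in the transition structure and 1.53 Å after the step. Pd1-C6 is 2.28 Å before the step and 2.22 Å at the transition state. Then look at the other end of the chain. Pd1-C3 is 2.01 Å before the step, 2.11 Å in the transition structure and 2.25 Å after the step, and C3-C6 moves from 1.48 Å through 1.41 Å at the saddle point to 1.36 Å. The two ligands that stay on the metal finish the picture. Pd1-Br4 passes from 2.45 Å before the step to 2.50 Å in the transition structure and to 2.55 Å after the step, and Pd1-C5 measures 2.05 Å in the transition state, against 2.10 Å before the step and 2.00 Å after the step.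

OrbMol v2 imitates ωB97M-V/def2-TZVPD, and a small network taught at that level on like steps corrected its electronic energies. That leaves the energies to read. Numbers mean gas-phase electronic energy, counted from the first minimum. H6 crosses to the metal over an activation barrier of 1.7 kcal/mol. A single initial conformer underlies the barrier. The second minimum sits 10.3 kcal/mol below the first. One barrier of the step, forward or back, is near the error of the method. Keep one last point beside these figures. Electronic energies contain no zero-point energy, and a hydrogen moves in this step.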